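`C[Si](C)(C)[C:2](=[O:3])[CH:7]=[C:10]=[O:9].CO[C:1]#[CH:4]>>CO[c:1]1[o:3][c:2]([Si](C)(C)C)[cH:7][c:10](=[O:9])[cH:4]1`

`Fc1c(F)c(F)c([C:2]([CH:7]=[C:10]=[O:9])=[O:3])c(F)c1F.CO[C:1]#[CH:4]>>CO[c:1]1[o:3][c:2](-c2c(F)c(F)c(F)c(F)c2F)[cH:7][c:10](=[O:9])[cH:4]1`

Read from left to right, both reactions drawn here are of one class: each is a [4+2] cycloaddition of an alpha-oxoketene with an alkyne to a 4H-pyran-4-one.

The single change between the two structures is the group on C2. The trimethylsilyl member has a silicon atom with three methyl groups bonded directly to C2. The pentafluorophenyl member has a benzene ring there, with fluorine on five of its carbons and the remaining ring carbon bonded to C2. The rest of the drawing is the same in both reactions.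

The oxoketene has C2 as a ketone carbon, double-bonded to O3. C2 is also bonded to C7, which bears one hydrogen and is double-bonded to C10, and C10 is double-bonded to O9. The alkyne partner is the same in both members: C1 bears a methoxy group, C4 bears a hydrogen, and a triple bond joins them.

Two bonds form, O3-C1 and C10-C4, and the drawing shows none breaking. O3-C2 drops to a single bond, C2-C7 rises to a double bond, C7-C10 drops to a single bond, and C1-C4 drops from a triple to a double bond.

The varied group therefore sits on C2, an atom in neither new bond, directly next to O3, which is one end of a new bond.

Each product has a six-membered ring. Going round it, the ring runs O3, C2, C7, C10, C4, C1. O3 is the ring oxygen, C10 keeps O9 as its carbonyl oxygen, C1 keeps the methoxy group and C2 keeps the varied group.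

One set of geometries, from B3LYP-D3(BJ)/def2-SVP, serves both levels; a barrier means, for both members, the height above the separated molecules; at 1.0 kcal/mol or less a gap counts as too close to call; the kind of energy and the medium stay the same throughout: electronic energy, in the gas phase.

The trimethylsilyl member's barrier stands at 11.0 kcal/mol and the pentafluorophenyl member's at 8.1 kcal/mol at M06-2X/def2-TZVP: the two lie 2.9 kcal/mol apart, and the pentafluorophenyl member has the lower barrier.

At ωB97M-V/def2-TZVP one finds a barrier of 10.4 kcal/mol for the trimethylsilyl member and of 7.7 kcal/mol for the pentafluorophenyl member; the gap is 2.7 kcal/mol, and the lower barrier is the pentafluorophenyl member's.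

Between M06-2X/def2-TZVP and ωB97M-V/def2-TZVP the two barriers move by -0.6 kcal/mol (the trimethylsilyl member) and -0.4 kcal/mol (the pentafluorophenyl member); the gap between the two, counted as the pentafluorophenyl member's barrier less the trimethylsilyl member's, changes from -2.9 kcal/mol to -2.7 kcal/mol, by 0.2 kcal/mol.

With 333 pairs of 229 reactions of this class counted, the sizes of the moves have these medians: 0.9 kcal/mol for a barrier, 0.3 kcal/mol for a gap; for eight of ten gaps the move is 0.5 kcal/mol or less; of the 231 pairs whose gap is called at M06-2X/def2-TZVP, the order is kept at ωB97M-V/def2-TZVP by 212, turned round by none and too close to call for 19; this pair is one of those counted.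

If a further pair of this class is in question, the estimate of the gap at ωB97M-V/def2-TZVP is the gap at M06-2X/def2-TZVP, to within 0.5 kcal/mol in eight cases of ten; against a gap's 0.3 kcal/mol, a barrier's own median move is 0.9 kcal/mol: twice as much or more; how true either level is lies outside these numbers.

This pair's own move of the gap, 0.2 kcal/mol, lies within the 0.5 kcal/mol of eight in ten; and the order stands: the lower barrier is the pentafluorophenyl member's at M06-2X/def2-TZVP and at ωB97M-V/def2-TZVP.

How often such an estimate holds was counted on some computed cases of the class; for further cases it may hold less often.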